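Across `COC(=O)[C@:5]12C(C)(C)C[C@H:7]([CH:3]=[N:6]1)[N:2]=[N:1]2>>COC(=O)[C:5]1=[N:6][CH:3]=[CH:7]CC1(C)C.[N:2]#[N:1]`, the bonds that have to be broken are C5-N1 and N2-C7. As drawn, from left to right, this step is a retro-Diels-Alder loss of dinitrogen from the bridged adduct of an azine and an alkene or allene. The reactant `COC(=O)[C@@:5]12[N:6]=[CH:3][C@@H:7](CC1(C)C)[N:2]=[N:1]2` is one bicyclic molecule with C5 and C7 as its bridgeheads. Three two-atom bridges join these bridgeheads: N1 and N2, linked by a double bond; N6 and C3, also linked by a double bond; and a two-carbon bridge of saturated carbons. Each pair of bridges closes a six-membered ring. The product side holds two molecules. One is dinitrogen, `[N:2]#[N:1]`, made up of the bridge atoms N1 and N2, and in it N1-N2 rises to a triple bond. The other, `COC(=O)[C:5]1=[N:6][CH:3]=[CH:7]CC1(C)C`, is a single six-membered ring with one nitrogen atom. In this ring C5-N6 rises to a double bond, C7-C3 rises to a double bond, and C3-N6 drops to a single bond. The two new double bonds are linked through N6 and C3. No new link between two separate atoms appears on the product side: every new feature there is a change of bond order. C5 and C7 are drawn as stereocentres in the reactant and as doubly bonded atoms in the ring product. C5 carries the ester group, and the ring carbon bonded to it carries two methyl groups. C3 and C7 each carry one hydrogen atom. The class is one in which one molecule becomes two; the level is B3LYP-D3(BJ)/def2-SVP in the gas phase, for geometries and harmonic frequencies too; each reaction energy is the difference between the separate, relaxed molecules of the two sides: what the product side has, less what the reactant side has. This step has an electronic reaction energy of -33.0 kcal/mol; with zero-point energy it stands at -36.8 kcal/mol: a correction of -3.8 kcal/mol. Zero-point energy is what vibrations hold even at absolute zero; where one molecule splits, some of its vibrations turn into translation and rotation of the two parts, which takes from the product side's zero-point energy. Taking every class together, over 8,144 computed steps in which one molecule becomes two, none larger than 24 non-hydrogen atoms, the middle one of the corrections is -3.8 kcal/mol; four in five stay between -5.0 kcal/mol and -2.4 kcal/mol; for any such step of a class not counted here: take 3.8 kcal/mol off its electronic reaction energy; margin 1.4 kcal/mol. In this class by itself 538 steps are counted: a median correction of -4.1 kcal/mol, with four in five from -4.4 kcal/mol to -3.8 kcal/mol; the step told here stands at the upper end of that range. With the class known, take 4.1 kcal/mol off a further step's electronic reaction energy to get the one with zero-point energy, with a margin of 0.3 kcal/mol (how far that range reaches from its median); a margin here is on the correction alone, not on the reaction energy's own accuracy. On this step the rule by the count of molecules gives -36.8 kcal/mol, which is the computed value to the tenth. The class's rule, worked likewise: -33.0 kcal/mol less 4.1 kcal/mol gives -37.1 kcal/mol, 0.3 kcal/mol from the computed -36.8 kcal/mol, inside the class's margin of 0.3 kcal/mol; on this step the rule by the count of molecules is the closer of the two.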